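`C1C[C@@H](N(C1)CC)Nc1n[n:6][c:1](-[c:2]2[cH:7]ccc[c:8]2O)[c:3]([CH3:5])c1`
`C(C(Nc1c(cccc1)[N+]([O-])=O)=O)[S:12][c:14]1nn[n:11][n:10]1-[c:15]1[cH:16]ccc([c:13]1C)Cl`

The moving part first: bond C1-C2 in `C1C[C@@H](N(C1)CC)Nc1n[n:6][c:1](-[c:2]2[cH:7]ccc[c:8]2O)[c:3]([CH3:5])c1`, case A, joins a six-membered ring holding two adjacent nitrogens to a benzene ring, and bond N10-C15 in `C(C(Nc1c(cccc1)[N+]([O-])=O)=O)[S:12][c:14]1nn[n:11][n:10]1-[c:15]1[cH:16]ccc([c:13]1C)Cl`, case B, joins a five-membered ring holding four nitrogens to a benzene ring. A neural network potential named OrbMol v2 provided both energies and geometries. Alike at the axis: each drawing has a methyl group, a bare ring nitrogen and a ring hydrogen beside it. Different at the axis: the fourth neighbour carries oxygen in A and sulfur in B, the axis runs carbon to carbon in A and nitrogen to carbon in B, and the methyl sits on the six-membered nitrogen ring in A but on the benzene ring in B. In each the step is the passage of two linked aromatic rings through one plane. A passage through the plane pairs each neighbour on one ring with a neighbour on the other, and those pairs are what to read first.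

Start with the first drawing. Around C1-C2 of case A, C3 bears a methyl group, N6 is bare, C8 bears a hydroxy group and C7 bears a hydrogen. In the flat form of case A C3 lines up with C7, and N6 with C8. Pair by pair, that sets a methyl against a ring hydrogen on one edge and a bare nitrogen against a hydroxy group on the other. The angle between the two ring planes of case A is about 35° before the turn, 0° at the saddle and about 35° after the turn. On the edge where C3 of case A faces C7, the closest contact at the transition state is H5···H7 at 1.99 Å. Numbers mean gas-phase electronic energy, counted from the starting minimum. That scale gives a barrier of 2.5 kcal/mol for case A. Each barrier comes from one starting conformer only. End minus start of case A is 0.1 kcal/mol, too little to call one the lower.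

Now the second drawing. Next to the axis of case B, N11 is bare, C14 bears a sulfur substituent, C16 bears a hydrogen and C13 bears a methyl group. At the transition state C14 of case B faces C16 and N11 faces C13. Here a sulfur-bearing carbon meets a ring hydrogen on one edge, and a methyl group meets a bare nitrogen on the other. The angle between the two ring planes of case B is about 65° before the turn, 0° in the transition structure and about 65° after the turn. On the edge where C14 of case B faces C16, the closest contact at the transition state is S12···H16 at 2.27 Å. The same scale gives an 11.2 kcal/mol barrier for case B, and the second minimum of case B sits 1.0 kcal/mol above the first.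

Now the two energies side by side. Case A passes over a barrier 8.7 kcal/mol lower than that of case B. Look past the axis before pinning that gap on it: case A carries a five-membered nitrogen ring with an ethyl group, linked through an amino nitrogen, and case B carries a sulfur chain running through an amide to a nitro-bearing benzene ring. These molecules differ in more than the groups next to the axis. One note on the numbers. The potential mimics ωB97M-V with def2-TZVPD. One last note on the search. One way over the top was located per molecule, and more may exist.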